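Two bonds have to break in `CC(=O)O[C:4]1=[C:7](C)[C:5](=[O:8])[C:1](=[O:3])[O:10]1>>CC(=O)O[C:4]([C:7](C)=[C:5]=[O:8])=[O:10].[C-:1]#[O+:3]`: O10-C1 and C1-C5. Both of them end at C1, and the drawn structures show no new bond between atoms that started apart.

What does the starting material hold? `CC(=O)O[C:4]1=[C:7](C)[C:5](=[O:8])[C:1](=[O:3])[O:10]1` is built on a five-membered ring of C4, C7, C5, C1 and O10. C4 carries the acetoxy group, C7 carries the methyl group, and these two carbons share the ring's carbon-carbon double bond. C5 and C1 are neighbouring carbonyl carbons, with O8 on C5 and O3 on C1. O10 is the ring oxygen and joins C1 to C4.

What leaves? With both of its ring bonds broken, C1 has O3 as its one partner, and the pair departs as carbon monoxide, `[C-:1]#[O+:3]`. C1-O3 rises to a triple bond.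

What stays behind? The remaining four ring atoms open into the chain of `CC(=O)O[C:4](=[O:10])[C:7](C)=[C:5]=[O:8]`. O10-C4 rises to a double bond, which gives C4 a carbonyl oxygen next to the acetoxy oxygen, and this end of the chain is a mixed anhydride. C7-C4 drops to a single bond. C5-C7 rises to a double bond. C5 now has two double bonds, one to C7 and one to O8, and the other end of the chain is a ketene. The acetoxy and methyl groups stay on their carbons, and none of their bonds is among those that change.

How high is the barrier to this ring opening?

No structure was relaxed in a solvent: each number there rests on single points at the gas-phase geometries and is set against the gas phase; energies are electronic, at B3LYP-D3(BJ)/def2-SVP, the barrier counted from the minimum at the reactant end of the path; 0.5 kcal/mol or less counts as about the same.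

For this loss of carbon monoxide the calculation finds a barrier of 22.8 kcal/mol in the gas phase.

For acetonitrile, the conductor-like model raises the barrier by 2.3 kcal/mol; SMD raises it by 3.7 kcal/mol.

For toluene, the conductor-like model raises the barrier by 1.3 kcal/mol; SMD raises it by 2.4 kcal/mol.

In the conductor-like model the barrier comes out 1.0 kcal/mol higher in acetonitrile than in toluene.

Charges are IAO charges.

The labelled atoms are the five ring atoms C1, C4, C5, C7 and O10 with the two carbonyl oxygens O3 and O8, and the bonds that change at them are O10-C1, C1-C5, O10-C4, C1-O3, C5-C7, C7-C4 and C5-O8.

The labelled atoms bear about as much charge, whatever its sign, at the transition state as at the reactant end of the path.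

Take 100 steps computed alike whose labelled atoms bear about as much charge, signs aside, at the transition state: acetonitrile in the conductor-like model lowers the barrier in 48 of them, leaves it about the same in 35 and raises it in 17; this step is among the 17 with the higher barrier; in SMD acetonitrile raises this step's barrier.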